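Reading the groups off the drawing: `CC(C)(C)[C:6]#[N+:5][CH-:3]/[C:1](C(F)(F)F)=[N:2]/C>>CC(C)(C)[c:6]1[n:2](C)[c:1](C(F)(F)F)[cH:3][n:5]1`. The step drawn here, read from left to right, is a ring closure of a C-imidoyl nitrile ylide to an imidazole. C6 bears a tert-butyl group and N2 a methyl group; these two atoms stand at the ends of the open chain C6, N5, C3, C1, N2. C1, next to N2, bears a trifluoromethyl group, and C3, next to C1, bears one hydrogen. The reactant is a single molecule with two formal charges: plus on N5, minus on C3. C6 is triple-bonded to N5, N5 and C3 are joined by a single bond, as are C3 and C1, and C1 is double-bonded to N2. One bond forms, C6-N2, and it joins the two ends of the chain. The other changes can be read with localised bonds drawn in the product: C6-N5 drops to a double bond, C3-C1 rises to a double bond, and C1-N2 drops to a single bond. The product is a neutral five-membered ring. N2 now bears the methyl group and two ring bonds, to C1 and C6; C6 bears the tert-butyl group and two ring bonds, to N2 and N5. B3LYP-D3(BJ)/def2-SVP for energies, geometries and harmonic frequencies alike, an ideal gas at 298.15 K and 1 atm; in this class one molecule passes through the saddle point, and barriers count from the reactant at its lowest located minimum. From electronic to Gibbs free energy a barrier adds three changes: zero-point energy, thermal enthalpy, and entropy times minus the temperature. A correction of +1.4 kcal/mol leads from this step's barrier of 1.1 kcal/mol in electronic energy to 2.5 kcal/mol in free energy. The corrections of 77 counted steps of the class have a median of +0.6 kcal/mol; four fifths lie from +0.1 kcal/mol to +1.2 kcal/mol; the step told here lies over that range. For a further step of the class: its electronic barrier plus 0.6 kcal/mol, margin 0.6 kcal/mol: enough in at least four of five counted steps. This step's own sum, 1.7 kcal/mol, misses the computed 2.5 kcal/mol by 0.8 kcal/mol: outside the margin.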